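At the reactant end of the path, before any bond has started to change, the step stands as drawn: `[CH:1]#[N+:7][NH-:3].CC[C:2](C1CC1)=[O:5]>>CC[C@:2]1(C2CC2)[NH:3][N:7]=[CH:1][O:5]1`. As drawn, from left to right, this step is a 1,3-dipolar cycloaddition of a nitrile imine to a carbonyl group.

The nitrile imine `[CH:1]#[N+:7][NH-:3]` is a chain of three heavy atoms, C1, N7 and N3. C1 carries one hydrogen and is joined to N7 by a triple bond. N7 bears a formal positive charge and is joined by a single bond to N3, which carries one hydrogen and a formal negative charge. Each end of this chain bears hydrogen as its sole substituent.

The carbonyl partner `CC[C:2](=[O:5])C1CC1` is a ketone. Its carbonyl carbon C2 is double bonded to O5 and carries two groups: an ethyl group, attached through its methylene end, and a cyclopropyl group, attached through one carbon of its three-membered ring. C2 bears no hydrogen, and O5 bears no substituent.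

Two bonds form in this step, C1-O5 and N3-C2. The ketone's oxygen thus goes to the carbon end of the nitrile imine, and the carbonyl carbon goes to the nitrogen end that carries the formal negative charge. No bond breaks as drawn. C1-N7 drops to a double bond, and O5-C2 drops to a single bond. N7-N3 is drawn as a single bond on both sides of the arrow.

The product `CC[C@:2]1(C2CC2)[NH:3][N:7]=[CH:1][O:5]1` has a five-membered ring made of C1, N7, N3, C2 and O5, and the drawing shows no formal charges on it. C1 keeps its hydrogen, and N3 keeps its hydrogen as an N-H bond. C2 now carries four different neighbours: the ethyl group, the cyclopropyl group, N3 and O5. It is a stereocentre, drawn with one configuration. The ethyl and cyclopropyl groups are unchanged as drawn.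

At the saddle point the reacting atoms form a ring of five atoms. How far the two new bonds have come at that point is a question for the path itself.

A bond's progress is the share made of its change in Wiberg bond order from end to end of the path; the energies, electronic, in the gas phase, at B3LYP-D3(BJ)/def2-SVP, count from the complex of the two partners. 14.0 kcal/mol up to the saddle point, -39.9 kcal/mol from end to end of the path. The saddle point in numbers: C1-O5 2.04 Å (bond order 0.28) and N3-C2 2.18 Å (bond order 0.29). 28%: so far, on the mean, the two forming bonds have come at the saddle point; over 54 steps of the class, computed alike, the median is 26%, and the middle eight tenths run from 25% to 29%: this step lies at the upper edge of that span, within a point of its end. These steps split at their median reaction energy, -42.9 kcal/mol: the more downhill half has its saddle points at a median of 26%, the other half at 27%: within a point of each other: in this class the two halves do not part; this step is of the less downhill half. Three classes computed alike, in the order of their median reaction energies, each with that median and with the median of how far the bonds have come at its saddle points: this step's own class, 54 steps: -42.9 kcal/mol, 26%; 376 steps of the kind a [2+2] cycloaddition of a ketene with a carbonyl compound to a beta-lactone: -30.4 kcal/mol, 34%; 50 steps of the kind a 1,2-shift of silicon from carbon to oxygen in an acylsilane: +32.5 kcal/mol, 56%. A next step of this step's class has 3 points to allow for around the class's median: eight of ten or more of its steps keep within that.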